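I begin with the groups on the reacting atoms. I look at the methoxymethyl member as drawn, `CC(C)/[CH:9]=[S+:3]/[O-:6].COC[C:2](C)=[CH2:7]>>COC[C@:2]1(C)[C@@H:9](C(C)C)[S:3][O:6][CH2:7]1`, and at the ethyl member, `CC(C)/[CH:9]=[S+:3]/[O-:6].CC[C:2](C)=[CH2:7]>>CC[C@@:2]1(C)[C@H:9](C(C)C)[S:3][O:6][CH2:7]1`. C9 carries an isopropyl group and one hydrogen. S3 stands between C9 and O6. C7 is a bare methylene end. C2 carries a methyl group and the group that varies. I commit to that: the one change sits on C2, an atom that gains a bond. In one member C2 holds methoxymethyl, in the other ethyl. Each group joins C2 through a methylene carbon. Beyond that carbon, methoxymethyl has an ether oxygen and ethyl has a methyl end. Two bonds form, C9-C2 and O6-C7. C9-S3 and C2-C7 each drop to a single bond. A ring of five atoms closes.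

The forecaster reasoned that O6 would be the nucleophilic end. It expected a share of positive charge on C2 while C9-C2 was still long. It thought an ethyl group would release electrons and stabilize that charge. It reasoned that the ether oxygen would withdraw electron density and make the alkene a poorer partner. The forecaster expected the ethyl member to have the lower barrier. The forecaster guessed a gap between the two as well.

Barriers are counted from the separated molecules; unless something else is named they are given in electronic energy, in the gas phase, at ωB97M-V/def2-TZVP//B3LYP-D3(BJ)/def2-SVP. The blind forecast that the ethyl member would have the lower barrier does not hold: the barrier in electronic energy above the separated molecules at ωB97M-V/def2-TZVP//B3LYP-D3(BJ)/def2-SVP in the gas phase for the methoxymethyl member, 22.2 kcal/mol, is lower than that for the ethyl member, 24.0 kcal/mol. On size, the blind forecast of 1.5 kcal/mol for the gap by which the ethyl member would lie below the other, both barriers taken in electronic energy above the separated molecules at ωB97M-V/def2-TZVP//B3LYP-D3(BJ)/def2-SVP in the gas phase, came out 3.3 kcal/mol too large. In the calculation, the barrier in electronic energy above the separated molecules at ωB97M-V/def2-TZVP//B3LYP-D3(BJ)/def2-SVP in the gas phase of the methoxymethyl member lies 1.8 kcal/mol below that of the ethyl member.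

Now I look at each transition state. The charges are IAO charges and the bond orders are of Wiberg's kind, in the IAO basis, at B3LYP-D3(BJ)/def2-SVP. C2 bears the change. The bond to ask about now is C9-C2. The methoxymethyl member shows C9-C2 at 2.29 Å and O6-C7 at 2.05 Å at the transition state of the methoxymethyl member. The ethyl member shows C9-C2 at 2.26 Å and O6-C7 at 2.09 Å at the transition state of the ethyl member. The two members are about the same in the C9-C2 distance, the charge on C9, the charge on O6, the charge on C2 and the charge on C7, all at the transition state.

Then I turn to O6-C7, on the methylene end. O6-C7 at the transition state of the methoxymethyl member, 2.05 Å, is shorter than that bond at the transition state of the ethyl member, 2.09 Å. I check how evenly the two new bonds come along. For the methoxymethyl member, O6-C7 and C9-C2 are about equally far along at the transition state of the methoxymethyl member. For the ethyl member, C9-C2 and O6-C7 are about equally far along at the transition state of the ethyl member. How far along the path does each stand? The transition state is early in both members.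

Where does the step end? I read the two products, `COC[C@@]1(C)COS[C@@H]1C(C)C` and `CC[C@]1(C)COS[C@H]1C(C)C`. The reaction energy in electronic energy between the separate, relaxed molecules of the two sides at ωB97M-V/def2-TZVP//B3LYP-D3(BJ)/def2-SVP in the gas phase for the ethyl member, -31.5 kcal/mol, is higher than that for the methoxymethyl member, -33.7 kcal/mol. Last, I look at the barriers once again. The barrier in electronic energy above the separated molecules at B3LYP-D3(BJ)/def2-SVP in the gas phase for the methoxymethyl member, 9.8 kcal/mol, is lower than that for the ethyl member, 12.4 kcal/mol.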